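`Brc1ccc([CH2:1][C:8][Cl:3])cc1`

H1-C8 has to form and H1-C1 has to break; the reaction as drawn is `Brc1ccc([CH2:1][C:8][Cl:3])cc1>>Brc1ccc(/[CH:1]=[CH:8]\[Cl:3])cc1`. The step drawn here, read from left to right, is a 1,2-shift of hydrogen in a singlet carbene. The reactant is one neutral molecule with eight carbons: a benzene ring, a two-carbon chain on that ring, and two halogens. The ring carries bromine on one carbon and, para to it, the chain. The other four ring carbons each hold one hydrogen. C1 is the chain carbon joined to the ring. As drawn it has four neighbours: the ring carbon, C8, H1 and a second hydrogen. C8 is the carbene centre at the end of the chain. It has two neighbours in the drawing, C1 and Cl3, and it bears no hydrogen. Nothing enters and nothing leaves, so reactant and product are isomers. H1 is the atom that changes partner: it is bonded to C1 on the left of the arrow and to C8 on the right. C1 and C8 are neighbours on both sides, and C1-C8 rises to a double bond. The para-bromophenyl group stands on C1 on both sides of the arrow, and the second hydrogen stays on C1 as well. New in the product is that double bond: C1 now bears the ring and one hydrogen, C8 bears Cl3 and the former H1, and the drawing puts Cl3 and the ring on the same side of the double bond. Counted from the reactant at its lowest located minimum: electronic energies, gas phase, geometries from B3LYP-D3(BJ)/def2-SVP throughout. From B3LYP/def2-SVP to B3LYP-D3(BJ)/def2-SVP this step's barrier goes from 9.1 kcal/mol to 9.6 kcal/mol: by +0.5 kcal/mol. For that change the class's median is +0.3 kcal/mol over 117 steps computed alike; eight of ten lie between 0.0 kcal/mol and +1.3 kcal/mol; this step lies inside that span. The class's median move, +0.3 kcal/mol, is small: what counts on a next step of this class computed alike is the allowance: the barrier at B3LYP/def2-SVP with the median added came within 1.0 kcal/mol of the barrier at B3LYP-D3(BJ)/def2-SVP in eight of ten or more of these steps. For this step the sum is 9.4 kcal/mol and the barrier at B3LYP-D3(BJ)/def2-SVP 9.6 kcal/mol: 0.2 kcal/mol apart, within the allowance; taken as it is, the barrier at B3LYP/def2-SVP misses that at B3LYP-D3(BJ)/def2-SVP by 0.5 kcal/mol; this step is one of the 117 steps counted.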